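`COC(OC)[C-:6]([CH:8]=[CH2:3])[N+:7]#[C:9]C`

A: C9-C3 is the one bond that forms in `COC(OC)[C-:6]([CH:8]=[CH2:3])[N+:7]#[C:9]C>>COC(OC)[C:6]1=[CH:8][CH2:3][C:9](C)=[N:7]1`. Nothing in the drawing is marked to break outright.

B: And the rest of the drawing?

A: C6-C8 rises to a double bond and C8-C3 drops to a single bond. C9-N7 is triple on the left and double on the right. The formal minus on C6 and the formal plus on N7 are gone from the product, which is a five-membered ring.

B: What sits on the reacting atoms?

A: C6 bears a carbon with two methoxy groups, C9 bears a methyl group, and C3 is a methylene end, joined through C8 to C6.

A: The step drawn here, read from left to right, is a 1,5-electrocyclisation of a C-vinyl nitrile ylide.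

B: The ends of the chain, C3 and C9, have to meet. How close are they at the saddle point, and does it lie nearer the open chain or the ring?

A: The optimised saddle point shows C9-C3 measuring 2.44 Å at the transition state, and the path closes with C9-C3 measuring 1.52 Å at the product end of the path. The transition state is early.

B: How far have the bonds come there?

A: Charges are IAO charges and bond orders are Wiberg bond orders in the IAO basis, at B3LYP-D3(BJ)/def2-SVP. C9-C3 has made 25% of its change in bond order at the transition state. The carbon framework has C9-C3 with a bond order of 0.32, C6-C8 with a bond order of 1.33 and C8-C3 with a bond order of 1.58. Around nitrogen stand C9-N7 with a bond order of 1.93 and C6-N7 with a bond order of 1.35.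

B: Does charge move at either end of the new bond on the way up?

A: At one end the calculation has -0.01 e on C9 at the reactant end of the path and then 0.06 e on C9 at the transition state. At the other end there is -0.32 e on C3 at the reactant end of the path and then -0.33 e on C3 at the transition state.

B: How high is the barrier, and does anything stop on the way?

A: Unless something else is named, an energy here is a free energy (harmonic, 1 M) at PBE0-D3(BJ)/def2-TZVP on geometries from B3LYP-D3(BJ)/def2-SVP in the gas phase, and a barrier is counted from the reactant at its lowest located minimum. Passing the saddle point takes a barrier of 10.8 kcal/mol in free energy (harmonic, 1 M) above the reactant at its lowest located minimum at PBE0-D3(BJ)/def2-TZVP//B3LYP-D3(BJ)/def2-SVP in the gas phase. The path has a single stage.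

B: And with a solvent model around the molecule?

A: Going from the gas phase to the SMD (solvation model based on density) continuum model of acetonitrile at B3LYP-D3(BJ)/def2-SVP, in electronic energy, moves the barrier, counted from the reactant at its lowest located minimum, by 0.5 kcal/mol, which counts as about the same.

B: Where does the step end?

A: The ring closes with a reaction energy in free energy (harmonic, 1 M) between the separate, relaxed molecules of the two sides at PBE0-D3(BJ)/def2-TZVP//B3LYP-D3(BJ)/def2-SVP in the gas phase that comes to -44.9 kcal/mol.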